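`C[C:2](=O)[C@:9](C)(N)[CH2:6][OH:8]`

In step 1 C2-O8 forms and C9-C2 and C6-O8 break. What that leaves behind is two molecules where there was one. The starting molecule is `CC(=O)[C@](C)(N)CO`, written with labels as `C[C:2](=[O:4])[C@:9](C)(N)[CH2:6][OH:8]`. Reading it as drawn: C2 is the carbonyl carbon of a methyl ketone, with O4 as its carbonyl oxygen. C2 is bonded to C9, a carbon with four different neighbours: the acetyl group, a methyl group, an amino group and a hydroxymethyl arm. That arm is C6 with the hydroxyl oxygen O8 on it. The hydroxyl oxygen is three bonds away from the carbonyl carbon, with C9 and C6 between them.

The product side of this step holds `C=C(C)N` and `CC(=O)O`. In `C[C:2](=[O:4])[OH:8]` the hydroxyl oxygen O8 sits on C2, beside the carbonyl oxygen and the methyl group: this is acetic acid. In `C[C:9](N)=[CH2:6]` C9 keeps its methyl and amino groups and its bond to C6, and C6 is a bare methylene end. C9-C6 rises to a double bond. C9 has three neighbours in this product and is a stereocentre in the reactant only.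

At the saddle point the reacting atoms form a ring of four atoms: C2, C9, C6 and O8. How long are the three bonds that form or break? The optimised structure has C2-O8 at 1.71 Å and C9-C2 at 1.92 Å and C6-O8 at 1.97 Å at the saddle point of step 1. A word on terms: by bond order is meant the Wiberg bond order in the IAO basis, by charge the IAO charge, at B3LYP-D3(BJ)/def2-SVP on the data set's geometries. How much bond is there at those distances? The calculation finds C2-O8 with a bond order of 0.56 at the saddle point of step 1, C9-C2 with a bond order of 0.47 and C6-O8 with a bond order of 0.38. The remaining side of the ring is C9-C6 with a bond order of 1.27.

Our convention, and no finding, settles which of several like atoms carries a label into the next step; apart from that an atom keeps its label through the whole chain. In step 2 C2-C9 and O4-C6 form. The reactants are the two molecules just described, `C[C:2](=[O:4])[OH:8]` and `[CH2:6]=[C:9](C)N`. Two double bonds are drawn in them. One is the carbonyl group of the acid, C2 with O4; the other is the double bond of the enamine, C9 with C6. The carbonyl carbon bonds to the carbon that bears the amino group, and the carbonyl oxygen bonds to the methylene end. The product is `CC1(N)COC1(C)O`, with labels `C[C:2]1([OH:8])[O:4][CH2:6][C:9]1(C)N`. It is one molecule with a four-membered ring of three carbons and one oxygen, an oxetane: C2, O4, C6 and C9 in turn. C2-O4 drops to a single bond. C9-C6 drops to a single bond. On the ring, C2 bears a methyl group and the hydroxyl group of O8. C9 bears a methyl group and the amino group, and C6 is a ring methylene between C9 and O4. By its label, O4 is the carbonyl oxygen in the acid and the ring oxygen in the product; O8 is the hydroxyl oxygen on both sides of this step.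

At the saddle point of this step the reacting atoms form a ring of four atoms: C2, O4, C6 and C9. How close have the two pairs of atoms come? The computed geometry has C2-C9 at 2.02 Å and O4-C6 at 1.98 Å at the saddle point of step 2. In bond orders it shows C2-C9 with a bond order of 0.40 and O4-C6 with a bond order of 0.36. The other two sides of the ring are C9-C6 with a bond order of 1.24 and C2-O4 with a bond order of 1.20.

From the first structure to the last, by the labels: C2-O8 and O4-C6 are there at the end and were not at the start; C6-O8 was there at the start and is not at the end; C9-C2 breaks and forms again on the way.

What is left open by three still pictures per step? Does anything lie between them that the drawings do not show? Is there some other arrangement of atoms in which the hydroxyl group can change carbons? And how high do the two four-atom rings stand?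

The energies are electronic energies, without zero-point or thermal corrections; the level is B3LYP-D3/TZVP, the medium the gas phase; a barrier counts from the side before its step, each molecule optimised on its own. The RGD1 data set reports no path followed from any of these saddle points at a DFT level: it tied each to its reaction by a trained classifier; the energies, at B3LYP-D3/TZVP, are the set's; the bond orders and charges, at B3LYP-D3(BJ)/def2-SVP on its geometries, are ours. Each step is an entry of its own in the data set; we have joined them: one entry's product side is the next entry's reactant side, and its energies in the two entries agree within 0.05 kcal/mol. Whether a molecule would take this road, the numbers do not say. The profile in kcal/mol, heights counted from the starting molecule: step 1, a barrier of 63.4 to a saddle point at 63.4, products at 3.2; step 2, a barrier of 64.5 to a saddle point at 67.7, product at 19.1.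

Now to the heights that have to be overcome, forward and backward. The largest barrier is step 2's, 64.5 kcal/mol; the largest rise, 67.7 kcal/mol, runs from the starting molecule to step 2's saddle point; both end at that saddle point: judged by electronic energy, no step of this chain is called the slowest. In the calculation the largest rise from a point of this chain to a later saddle point is 67.7 kcal/mol, from the starting molecule to the saddle point of step 2. From the products of step 1 the way back is lower than the way on: 60.2 kcal/mol back over step 1's saddle point, 64.5 kcal/mol on over step 2's.

What remains is the map of heights: the top, the end of the chain, and how the top's height is put together. No point of this chain lies higher than the saddle point of step 2, 67.7 kcal/mol above the starting molecule. The end of this chain lies 19.1 kcal/mol above the starting molecule. For the bookkeeping: step 2's barrier, 64.5 kcal/mol, is counted from the products of step 1, which lie 3.2 kcal/mol above the starting molecule: so the saddle point of step 2 lies 67.7 kcal/mol above the starting molecule.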